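As drawn, the dipole `Cl[C:9]#[N+:1][O-:7]` carries a chlorine on C9, which is triply bonded to N1, and N1 bears the formally negative O7. The alkene `CC(C)(C)/[CH:3]=[CH:5]/[N+](=O)[O-]` has a tert-butyl group on C3 and a nitro group on C5, on opposite sides of the double bond. The two ends of the dipole can meet the two alkene carbons in either orientation, and each orientation closes a ring of five atoms.

On the nitro-bearing carbon at oxygen path the new bonds are C9-C3 and O7-C5, giving `CC(C)(C)[C@@H:3]1[C:9](Cl)=[N:1][O:7][C@H:5]1[N+](=O)[O-]`. On the nitro-bearing carbon at carbon path the new bonds are C9-C5 and O7-C3, giving `CC(C)(C)[C@H:3]1[O:7][N:1]=[C:9](Cl)[C@@H:5]1[N+](=O)[O-]`. In both, C9-N1 drops to a double bond and the alkene bond drops to a single bond.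

From the structures alone, the forecaster reasoned that the filled orbital of the dipole would interact mainly with the empty orbital of the alkene. It reasoned that the empty orbital should be largest on the carbon remote from the nitro group, and that the filled orbital should be largest on the dipole oxygen. The forecaster argued that pairing these large lobes would join the oxygen to the tert-butyl-bearing carbon. It thought that the size of the tert-butyl group should point the same way, and that this group would meet the bare oxygen with little trouble but would collide with the chlorine-bearing carbon in the other orientation. The forecaster expected that the two effects would reinforce each other and that the preference would be a clear one.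

For what follows, energies are given in electronic energy at ωB97M-V/def2-TZVP//B3LYP-D3(BJ)/def2-SVP in the gas phase, unless something else is named, and a barrier is counted from the separated molecules. On the ordering of the barriers, the blind forecast that the nitro-bearing carbon at carbon path would have the lower barrier holds: the barrier in electronic energy above the separated molecules at ωB97M-V/def2-TZVP//B3LYP-D3(BJ)/def2-SVP in the gas phase on the nitro-bearing carbon at carbon path, 7.8 kcal/mol, is lower than that on the nitro-bearing carbon at oxygen path, 10.2 kcal/mol. The blind forecast of 4.0 kcal/mol for the gap by which the nitro-bearing carbon at carbon path would lie below the other, both barriers taken in electronic energy above the separated molecules at ωB97M-V/def2-TZVP//B3LYP-D3(BJ)/def2-SVP in the gas phase, came out 1.6 kcal/mol too large, which counts as a hit. Stated directly, the barrier in electronic energy above the separated molecules at ωB97M-V/def2-TZVP//B3LYP-D3(BJ)/def2-SVP in the gas phase of the nitro-bearing carbon at oxygen path lies 2.4 kcal/mol above that of the nitro-bearing carbon at carbon path. As a verdict, the nitro-bearing carbon at carbon path is favoured over the nitro-bearing carbon at oxygen path, of the paths computed. At the level of the geometries themselves, the barrier in electronic energy above the separated molecules at B3LYP-D3(BJ)/def2-SVP in the gas phase on the nitro-bearing carbon at oxygen path, 4.7 kcal/mol, is higher than that on the nitro-bearing carbon at carbon path, 2.9 kcal/mol. On the product side, the reaction energy in electronic energy between the separate, relaxed molecules of the two sides at ωB97M-V/def2-TZVP//B3LYP-D3(BJ)/def2-SVP in the gas phase on the nitro-bearing carbon at carbon path, -58.3 kcal/mol, and that on the nitro-bearing carbon at oxygen path, -59.0 kcal/mol, are about the same.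

The remaining question is what distinguishes the two saddle points, and here bond orders are Wiberg bond orders in the IAO basis, at B3LYP-D3(BJ)/def2-SVP. With respect to position along the path, the transition state is early in both paths, and the mean share of their change in bond order that the two forming bonds have made at the transition state of the nitro-bearing carbon at carbon path, 23%, and that at the transition state of the nitro-bearing carbon at oxygen path, 24%, are about the same. The individual bonds give a finer view. In the calculation, C9-C3 has made 29% of its change in bond order at the transition state of the nitro-bearing carbon at oxygen path, while O7-C5 has made 19% of its change in bond order. In the other orientation C9-C5 has made 24% of its change in bond order at the transition state of the nitro-bearing carbon at carbon path and O7-C3 has made 23% of its change in bond order; accordingly, at the transition state of the nitro-bearing carbon at carbon path, C9-C5 and O7-C3 are about equally far along. Condensed into a single index, the synchronicity at the transition state of the nitro-bearing carbon at oxygen path, 0.79, is smaller than that at the transition state of the nitro-bearing carbon at carbon path, 0.99.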